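The drawn structures are these: `S(=O)(=O)(C)C1CN2N(C=1C(=O)O)C([C@H](C2)NC(=O)/C(c1nc(sc1)N)=N/OC[C:7]#[CH:4])=O.[N-:6]=[N+:2]=[N:9]C1CCCCC1>>[n:2]1[n:9]([c:7]([cH:4][n:6]1)CO/N=C(/C(=O)N[C@H]1CN2CC(=C(C(O)=O)N2C1=O)S(=O)(C)=O)c1nc(sc1)N)C1CCCCC1`. On the left stand two molecules. The substrate ends in a carbon-carbon triple bond: C4 is the terminal carbon and bears a hydrogen, while C7 is the inner carbon and bears a methylene group attached to the oxime oxygen. The rest of the substrate, with its oxime ether, lactam, methyl sulfone, carboxylic acid and aminothiazole groups, is drawn unchanged on both sides of the arrow. In the cyclohexyl azide, N9 is bonded to the ring, N2 is the central nitrogen with a formal positive charge, and N6 is the terminal nitrogen with a formal negative charge. On the right, two new bonds, C4-N6 and C7-N9, join the partners. The product holds a five-membered triazole ring made of three nitrogens and two carbons. In that ring, the cyclohexyl group stands on N9, the methylene arm stands on C7, and C4 keeps its hydrogen.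

This is a cycloaddition of an azide to a terminal alkyne that gives the 1,5-triazole.

The forecaster saw the structures, the changing bonds, the method and the questions, and no number. The forecaster judged the alkyne to be unactivated. It reasoned that the remote oxime ether, lactam, sulfone and acid groups would have no effect on the reacting orbitals. The forecaster concluded that the barrier should resemble that of a simple alkyl azide with a simple alkyl alkyne. The forecaster argued that the azide must bend and the alkyne must distort substantially before any gain from bonding appeared. It reasoned that the lost attraction between the partners would add to the intrinsic barrier. The forecaster assumed that the cyclohexyl group beside the side arm would add a small further cost. For the new bonds, it expected the terminal azide nitrogen to lead. It expected C4-N6 to be the shorter contact because that bond joins the two unhindered ends. It expected C7-N9 to be clearly longer because that bond joins the two substituted centres.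

The source of energies and structures is OrbMol v2 (a neural network potential). The potential mimics ωB97M-V/def2-TZVPD. A small network trained on related steps at the potential's target DFT level corrected both geometries and energies. Energies are gas-phase electronic energy, measured from the two partners' complex. The computation finds a 22.6 kcal/mol barrier; the blind forecast of 25.0 kcal/mol for the barrier was 2.4 kcal/mol too high. For the reaction as a whole, the figure is a -70.9 kcal/mol reaction energy, from start to end of the path. Just one starting conformer and arrangement of the partners was followed.

The bonds come next, and GFN2-xTB gave charges and Wiberg bond orders. Within the alkyne, the computed structure has a C4-C7 bond order of 2.58 at the saddle. Within the azide, it has an N9-N2 bond order of 1.48 and an N2-N6 bond order of 2.06. Between the partners, the two new contacts carry a C4-N6 bond order of 0.29 and a C7-N9 bond order of 0.26.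

Distances remain, with the formed bonds for comparison: C4-N6 measuring 1.35 Å at the end of the path and C7-N9 measuring 1.35 Å at the path's end. Next comes C4-N6 measuring 2.11 Å at the saddle; the forecast of 2.02 Å for C4-N6 lay 0.09 Å too short. Then comes C7-N9 measuring 2.14 Å in the transition state; the guess of 2.30 Å for C7-N9 proved 0.16 Å too long.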